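Look at what sits on the reacting atoms in the reaction as drawn, `[H]/N=[C:2](\[C:5](N)=[CH2:4])[N:9](C)C>>[H]/N=[C:2]1\[C-:5](N)[CH2:4][N+:9]1(C)C`: C2 bears an imine nitrogen with its hydrogen and the dimethylamino nitrogen N9, C5 bears an amino group, and C4 is a methylene end. This step is classed by the bonds that change in it: a carbon-nitrogen bond forms and a carbon-carbon double bond becomes a single bond; the other members are steps that start from one molecule, taken from a public data set and computed anew, that share this pattern. In the steps of one class the same bonds change and the same ones share an atom; the members have at most 10 non-hydrogen atoms.

What kind of molecule is this reactant? You have an open chain with no ring in it, C2 and C5 are directly bonded at its centre, and a carbon-carbon double bond joins C5 to C4. Which atoms have to meet? You need N9 and C4, two atoms that the chain keeps apart through C2 and C5. The bond N9-C4 forms, and C5-C4 drops to a single bond. How many atoms take part at the saddle point? The reacting atoms N9, C2, C5 and C4 form a ring of four atoms there. And the product? You now have a closed ring of four members with two formal charges on it: N9 bears a plus charge and its two methyl groups, C5 bears a minus charge and its amino group, and C4 is a methylene link between them.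

The two barriers are taken from the minimum at the reactant end of the path; one level serves throughout, B3LYP-D3(BJ)/def2-SVP in the gas phase, for geometries and harmonic frequencies too; in this class one molecule passes through the saddle point. Zero-point energy is what a molecule's vibrations keep at absolute zero; a barrier takes in its change from starting point to saddle point. This step's barrier is 65.1 kcal/mol in electronic energy and 63.3 kcal/mol with zero-point energy: a correction of -1.8 kcal/mol. Four in five of 77 counted steps of the class show a correction from -2.7 kcal/mol to -1.3 kcal/mol, median -2.0 kcal/mol; this step's correction lies inside that range. To estimate a further step of this class, take 2.0 kcal/mol off its electronic barrier and expect to be within 0.7 kcal/mol, as for at least four in five counted steps. For this step the median correction gives 63.1 kcal/mol, the computed barrier 63.3 kcal/mol: a gap of 0.2 kcal/mol, inside the margin.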